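Notes on the path of this step, for later use.

At the reactant end there are two molecules. One is `[N-:7]=[N+:3]=[O:5]`, a chain of three atoms, N7, N3 and O5, with N3 in the middle. N7 carries the formal negative charge and N3 the formal positive one, and both links in the chain are drawn double. The other is `C/[CH:2]=[CH:8]/CC#N`, with a double bond between C2 and C8. C2 bears a methyl group; C8 bears a methylene that leads on to the cyano group. Labelled, the step as drawn is `[N-:7]=[N+:3]=[O:5].C/[CH:2]=[CH:8]/CC#N>>C[C@@H:2]1[O:5][N:3]=[N:7][C@H:8]1CC#N`.

As drawn, from left to right, this step is a 1,3-dipolar cycloaddition of nitrous oxide to an alkene.

Now compare the two sides atom by atom. The product holds a five-membered ring. Going round it I meet C2, O5, N3, N7, C8 and then C2 again. Two bonds form, O5-C2 and N7-C8, so each end of the three-atom chain ends up on one alkene carbon. O5 now stands between N3 and C2, and N7 between N3 and C8. C2-C8 drops to a single bond, and so does O5-N3. N7-N3 is drawn double on both sides. The formal charges on N7 and N3 are absent from the drawn product, and the methyl and cyano groups stay as they are.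

Still to work out as I walk the path: how high the transition state stands, and where along the path it lies. Two conventions for these notes. Unless something else is named, barriers are counted from the complex of the two partners and given in electronic energy, in the gas phase, at B3LYP-D3(BJ)/def2-SVP. Also, by bond order is meant the Wiberg bond order in the IAO basis.

Along the path I watch two pairs of atoms, O5 with C2 and N7 with C8. At 24% of the stretch of the path in which the bonds change, the electronic energy at B3LYP-D3(BJ)/def2-SVP in the gas phase is 23.9 kcal/mol above the complex of the two partners, with O5-C2 at 2.27 Å (bond order 0.15), N7-C8 at 2.23 Å (0.19).

How high does the saddle point stand? The calculation gives the transition state a barrier of 28.4 kcal/mol at B3LYP-D3(BJ)/def2-SVP in the gas phase, in electronic energy, above the complex of the two partners. Right beside it, the same structure carries a barrier of 32.5 kcal/mol at ωB97M-V/def2-TZVP//B3LYP-D3(BJ)/def2-SVP in the gas phase, in electronic energy, above the complex of the two partners.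

Where does the transition state lie? 45% of the stretch of the path in which the bonds change lies before the transition state.

And how far have the two forming bonds come there, going by bond order? Early or late is judged here by the bond orders: on average the two forming bonds have come 41% of their way at the transition state (early under 40%, late over 60%), which makes it central; the place on the way, in per cent of the stretch, is a second measure.

Along the path the bonds change in one stage.

Next stop on the path: O5-C2 and N7-C8 once more. At 77% of the stretch of the path in which the bonds change, the electronic energy at B3LYP-D3(BJ)/def2-SVP in the gas phase is 16.1 kcal/mol above the complex of the two partners, with O5-C2 at 1.80 Å (bond order 0.66), N7-C8 at 1.69 Å (0.81).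

The point at 77% of that stretch is not the path's end: its energy stands 18.5 kcal/mol above the minimum at the product end of the path. The drawn step as a whole has a -2.4 kcal/mol reaction energy at B3LYP-D3(BJ)/def2-SVP in the gas phase, in electronic energy, between the minima at the two ends of the path.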